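The forecaster reasoned from the drawing alone: `C1C[N+:1]([O-:8])=[CH:5]C1.C[C:7]([N+](=O)[O-])=[CH2:9]>>C[C@:7]1([N+](=O)[O-])[C@H:5]2CCC[N:1]2[O:8][CH2:9]1`. As drawn, from left to right, this step is a 1,3-dipolar cycloaddition of a nitrone to an alkene. Partner A is `[O-:8][N+:1]1=[CH:5]CCC1`, which bears N1, C5 and O8, and partner B is `[CH2:9]=[C:7](C)[N+](=O)[O-]`, which bears C7 and C9. Partner A is a five-membered ring in which N1 carries O8 and is doubly bonded to C5. N1 bears a formal positive charge and O8 a formal negative one. In partner B, C7 carries a methyl group and a nitro group and is doubly bonded to the methylene end C9. Two bonds form, C5-C7 and O8-C9. C5-N1 and C7-C9 drop to single bonds. The product is `C[C@@:7]1([N+](=O)[O-])[CH2:9][O:8][N:1]2CCC[C@@H:5]21`, in which a new five-membered ring of N1, C5, C7, C9 and O8 shares C5-N1 with the old ring. The methyl group and the nitro group stay on C7.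

The forecaster reasoned that the nitro group would draw electron density out of the double bond of partner B. It reasoned that the main interaction would run from the filled orbital of partner A to the empty orbital of partner B. The forecaster argued that the largest coefficient of that empty orbital should lie on C9. The forecaster concluded that C5-C7 should be the more developed of the two new bonds, since it would join the two carbons with the most radical-like character. O8-C9 was thought to trail it. The forecaster expected a cost from building a quaternary centre at C7 beside the ring fusion. It pictured the oxygen-carbon distance as the greater of the two at the transition state. A further cost was expected from the ring of partner A interfering with the nitro group, and that cost should push the barrier up. The forecaster expected a central transition state, since the forming bonds would still be long while the alkene would already be pyramidalizing.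

In the calculation, the path has a single stage. The saddle point on this path is the endo one, and its reacting atoms form a ring of five atoms. The optimised structure has C5-C7 measuring 2.38 Å at the transition state. The forecast of 2.20 Å for C5-C7 turned out 0.18 Å too short. The other forming bond appears as O8-C9 measuring 1.76 Å. The forecast of 2.40 Å for O8-C9 turned out 0.64 Å too long. For comparison, the finished ring has C5-C7 measuring 1.59 Å at the product end of the path and O8-C9 measuring 1.43 Å.

The next question concerns the electrons shared in these contacts, and here by bond order is meant the Wiberg bond order in the IAO basis, by charge the IAO charge, at B3LYP-D3(BJ)/def2-SVP. The bond order of O8-C9 at the transition state, 0.58, is larger than that of C5-C7, 0.25. Inside the two partners the same structure has C5-N1 with a bond order of 1.43 at the transition state, C7-C9 with a bond order of 1.30 and O8-N1 with a bond order of 1.13. C5-C7 has made 26% of its change in bond order, and O8-C9 has made 58% of its change in bond order. O8-C9 is further along than C5-C7 at the transition state, and the path shows a synchronicity of 0.62 at the transition state. The forecast that C5-C7 would be the more developed bond, with O8-C9 trailing, does not hold. On average the two forming bonds stand at 42% of their change in bond order at the transition state. Concerning the place of the saddle point on the path, the blind forecast that the transition state would be central holds: the transition state is central.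

Energy remains, and unless something else is named, barriers are counted from the complex of the two partners and given in electronic energy, in the gas phase, at ωB97M-V/def2-TZVP//B3LYP-D3(BJ)/def2-SVP. Bending the two molecules into their saddle-point shapes has its price: the electronic distortion energy of partner A at B3LYP-D3(BJ)/def2-SVP in the gas phase, 12.3 kcal/mol, is smaller than that of partner B, 15.3 kcal/mol. Against this stands an electronic interaction energy of -30.6 kcal/mol between the two distorted partners at the transition state at B3LYP-D3(BJ)/def2-SVP in the gas phase. The step as a whole comes with a reaction energy of -22.1 kcal/mol in electronic energy between the minima at the two ends of the path at ωB97M-V/def2-TZVP//B3LYP-D3(BJ)/def2-SVP in the gas phase. The barrier in electronic energy above the complex of the two partners in the gas phase, always with the saddle point and the minima on both sides as optimised at B3LYP-D3(BJ)/def2-SVP, comes to 10.1 kcal/mol at B3LYP-D3(BJ)/def2-SVP, 12.5 kcal/mol at B3LYP-D3(BJ)/def2-TZVP, 9.8 kcal/mol at M06-2X/6-311+G(d,p), 8.0 kcal/mol at M06-2X/6-31G(d) and 10.9 kcal/mol at ωB97M-V/def2-TZVP. The blind forecast of 14.0 kcal/mol for the barrier in electronic energy above the complex of the two partners at ωB97M-V/def2-TZVP//B3LYP-D3(BJ)/def2-SVP in the gas phase turned out 3.1 kcal/mol too high.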